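What can be trusted before any energy appears is the drawing, so start there: `Brc1ccc(-[c:2]2[n:6][n:5][cH:4][n:11][n:10]2)cc1.CO[C:1]#[CH:7]>>CO[C:1]1=[CH:7][C@:2]2(c3ccc(Br)cc3)[N:6]=[N:5][C@H:4]1[N:11]=[N:10]2`. The first reactant has a six-membered ring of four nitrogen atoms and two carbon atoms. C2 carries the bromophenyl group and C4 carries a hydrogen. These two carbons are linked through N6-N5 on one side and through N10-N11 on the other. On the alkyne, C1 carries the methoxy group and C7 a hydrogen. Two bonds form, C2-C7 and C4-C1, so the two alkyne carbons end up as a bridge across the old ring. The product is drawn with a double bond at C7-C1, and with double bonds at N6-N5 and N10-N11.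

As drawn, from left to right, this step is a Diels-Alder reaction of an azine with an alkyne.

What has to be known next? How high is the barrier of this step, and counted from what? Does the number stay put when the method changes, and when the molecules are surrounded by a continuum?

A barrier means nothing until its terms are fixed, and here they are these: unless something else is named, barriers are counted from the separated molecules and given in electronic energy, in the gas phase, at ωB97M-V/def2-TZVP//B3LYP-D3(BJ)/def2-SVP. On those terms the step has a barrier that comes to 17.5 kcal/mol in electronic energy above the separated molecules at ωB97M-V/def2-TZVP//B3LYP-D3(BJ)/def2-SVP in the gas phase.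

A sceptic asks about the starting point at once. What if the partners have already met when the count begins? Then the step shows a barrier that comes to 22.8 kcal/mol in electronic energy above the complex of the two partners at ωB97M-V/def2-TZVP//B3LYP-D3(BJ)/def2-SVP in the gas phase. How far apart do the two starting points lie? Counted from the complex of the two partners the barrier in electronic energy at B3LYP-D3(BJ)/def2-SVP in the gas phase is 7.2 kcal/mol higher than counted from the separated molecules. Keep basis-set superposition in mind: with a double-zeta basis, partners that sit close use each other's basis functions, so the complex and the saddle point both come out a few kcal/mol too low relative to the separated molecules.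

Now the method. Do the same structures give the same barrier when the energy is taken again by other means? Here is the comparison: level after level on the same structures (the saddle point and the minima on both sides, from B3LYP-D3(BJ)/def2-SVP), the barrier in electronic energy above the separated molecules in the gas phase reads 14.1 kcal/mol at B3LYP-D3(BJ)/def2-SVP, 16.7 kcal/mol at B3LYP-D3(BJ)/def2-TZVP, 10.8 kcal/mol at PBE0-D3(BJ)/def2-SVP, 12.9 kcal/mol at PBE0-D3(BJ)/def2-TZVP and 17.5 kcal/mol at ωB97M-V/def2-TZVP.

What does each change amount to, taken against the level of the geometry? One at a time: in electronic energy in the gas phase, the change from B3LYP-D3(BJ)/def2-SVP to B3LYP-D3(BJ)/def2-TZVP//B3LYP-D3(BJ)/def2-SVP raises the barrier, counted from the separated molecules, by 2.6 kcal/mol. Next, in electronic energy in the gas phase, the change from B3LYP-D3(BJ)/def2-SVP to PBE0-D3(BJ)/def2-SVP//B3LYP-D3(BJ)/def2-SVP lowers the barrier, counted from the separated molecules, by 3.3 kcal/mol. Then, in electronic energy in the gas phase, the change from B3LYP-D3(BJ)/def2-SVP to PBE0-D3(BJ)/def2-TZVP//B3LYP-D3(BJ)/def2-SVP lowers the barrier, counted from the separated molecules, by 1.2 kcal/mol.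

And the surroundings? Two continuum models were tried for each of two solvents. For the polar nitrile, at B3LYP-D3(BJ)/def2-SVP, in electronic energy, a conductor-like polarizable continuum model of acetonitrile in place of the gas phase moves the barrier, counted from the separated molecules, by 0.6 kcal/mol: the two values count as about the same. With the other model, at B3LYP-D3(BJ)/def2-SVP, in electronic energy, the SMD (solvation model based on density) continuum model of acetonitrile in place of the gas phase raises the barrier, counted from the separated molecules, by 2.3 kcal/mol. For the aromatic solvent, at B3LYP-D3(BJ)/def2-SVP, in electronic energy, a conductor-like polarizable continuum model of toluene in place of the gas phase moves the barrier, counted from the separated molecules, by 0.4 kcal/mol: the two values count as about the same. Its second model completes the test: at B3LYP-D3(BJ)/def2-SVP, in electronic energy, the SMD (solvation model based on density) continuum model of toluene in place of the gas phase raises the barrier, counted from the separated molecules, by 3.0 kcal/mol.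

One question remains: where does the step lead?

The step shows a -31.6 kcal/mol reaction energy in electronic energy between the minima at the two ends of the path at B3LYP-D3(BJ)/def2-SVP in the gas phase.

The calculation returns a -36.1 kcal/mol reaction energy in electronic energy between the minima at the two ends of the path at ωB97M-V/def2-TZVP//B3LYP-D3(BJ)/def2-SVP in the gas phase.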